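`Cl[C:3]1=[CH:9][CH:5]=[CH:7]C1.O=C[C:1](Br)=[CH2:8]`

Question: from the structures alone, how high is the barrier of this ring-closing addition, how long are the two new bonds at the transition state, and where on the path does that state lie?

The forecaster thought at once of a cycloaddition in which both new bonds would appear in a single event. It reasoned that the aldehyde group on C1 would pull the empty orbital of the alkene down in energy, and that the bromine on the same carbon would add to this pull. The forecaster argued that the empty orbital should have its chief lobe on the unsubstituted methylene carbon C8, so that this end would reach the ring carbon C7 early in the approach. C1 was thought to be the awkward end, since it carries bromine and the aldehyde group and would have to meet C3 with its chlorine. The forecaster concluded that the C3-C1 contact should stay long while C7-C8 would already be short. It reasoned that the chlorine on C3 would slow the addition a little. The forecaster judged that the difficulty at C3-C1 would offset the help from the aldehyde group, so that the barrier should lie somewhat above that of a plain parent pair. Since only one bond would look product-like, the forecaster expected an early transition state.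

Now the structures and the calculation. To fix the names, partner A is `Cl[C:3]1=[CH:9][CH:5]=[CH:7]C1`, which bears C3, C5, C7 and C9, and partner B is `[CH2:8]=[C:1](Br)C=O`, which bears C1 and C8. The whole change reads `Cl[C:3]1=[CH:9][CH:5]=[CH:7]C1.O=C[C:1](Br)=[CH2:8]>>O=C[C@@:1]1(Br)[C@@:3]2(Cl)C[C@H:7]([CH:5]=[CH:9]2)[CH2:8]1`. As drawn, C3-C1 forms and C7-C8 forms, C9-C5 rises to a double bond, and C3-C9, C5-C7 and C1-C8 each drop to a single bond. The product `O=C[C@:1]1(Br)[CH2:8][C@H:7]2[CH:5]=[CH:9][C@:3]1(Cl)C2` is a bicycle with chlorine at the bridgehead C3 and with bromine and the aldehyde group on the neighbouring C1. At the saddle point the reacting atoms form a ring of six atoms, in the exo arrangement with the enal s-cis.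

The geometry comes next. The optimised saddle point has C3-C1 measuring 2.80 Å at the transition state. For this contact, the forecast of 2.58 Å for C3-C1 was 0.22 Å too short. The other new bond appears as C7-C8 measuring 1.98 Å. The forecast of 2.10 Å for C7-C8 was 0.12 Å too long, which counts as a hit. The motion across the saddle point belongs to a single imaginary frequency of 460i cm-1, and of the stretching of the two forming bonds in the imaginary mode, C7-C8 makes up 93%.

How far have the bonds come? A convention is needed here: by bond order is meant the Wiberg bond order in the IAO basis, by charge the IAO charge, at B3LYP-D3(BJ)/def2-SVP. In these terms, C7-C8 has covered 50% of the way to its product bond order at the transition state, while C3-C1 has covered 14% of the way to its product bond order. For the pair, the two forming bonds have made 32% of their change in bond order on average. On the position along the path, the blind forecast that the transition state would be early holds: the transition state is early.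

The frontier orbitals and the flow of charge can be stated as well. Between the partners, the gap from the HOMO of partner A to the LUMO of partner B at B3LYP-D3(BJ)/def2-SVP, 3.6 eV, is smaller than the gap from the HOMO of partner B to the LUMO of partner A at B3LYP-D3(BJ)/def2-SVP, 6.6 eV. By the saddle point, partner A has given up 0.20 e of charge at the transition state.

The energy remains. The convention is this: unless something else is named, an energy here is an electronic energy at ωB97M-V/def2-TZVP on geometries from B3LYP-D3(BJ)/def2-SVP in the gas phase, and a barrier is counted from the separated molecules. On the geometry level itself, the 11.7 kcal/mol of electronic energy to distort partner A, the 10.3 kcal/mol of electronic energy to distort partner B and the electronic interaction energy of -19.0 kcal/mol between them add up to the barrier of 3.0 kcal/mol in electronic energy above the separated molecules at B3LYP-D3(BJ)/def2-SVP in the gas phase. The reaction as a whole has a reaction energy in electronic energy between the separate, relaxed molecules of the two sides at ωB97M-V/def2-TZVP//B3LYP-D3(BJ)/def2-SVP in the gas phase that comes to -31.8 kcal/mol. The climb asked for in the question is a barrier in electronic energy above the separated molecules at ωB97M-V/def2-TZVP//B3LYP-D3(BJ)/def2-SVP in the gas phase that comes to 11.3 kcal/mol. Regarding this height, the blind forecast of 16.5 kcal/mol for the barrier in electronic energy above the separated molecules at ωB97M-V/def2-TZVP//B3LYP-D3(BJ)/def2-SVP in the gas phase was 5.2 kcal/mol too high.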